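`CC[N-:5]/[N+:4](C)=[N:9]/C.C[C:8]#[CH:3]>>CC[N:5]1[N:4](C)[N:9](C)[C:8](C)=[CH:3]1`

`CC[N-:5]/[N+:4](C)=[N:9]/C.FC(F)(F)[C:8]#[CH:3]>>CC[N:5]1[N:4](C)[N:9](C)[C:8](C(F)(F)F)=[CH:3]1`

Read from left to right, both reactions drawn here are of one class: each is a 1,3-dipolar cycloaddition of an azimine to an alkyne.

The two drawings differ at a single position: the group on C8 of the alkyne is a methyl group in the methyl member and a trifluoromethyl group in the trifluoromethyl member. All other atoms are common to both. The azimine is an open chain of three nitrogen atoms. N5 carries an ethyl group and the formal negative charge, the central N4 carries a methyl group and the formal positive charge, and N9, joined to N4 by a double bond, carries a methyl group. The alkyne is terminal, with a hydrogen on C3. In both members two bonds form, N9-C8 and N5-C3, and as drawn no bond breaks. N9-N4 drops to a single bond, and the triple bond C8-C3 becomes a double bond. The changed group stands directly on C8, an atom that gains a bond. Each product is a neutral ring of five atoms, running N5, N4, N9, C8, C3, with three adjacent nitrogen atoms and two carbon atoms.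

Which barrier is the lower is said only for gaps over 1.0 kcal/mol; all barriers here are electronic energies in the gas phase; each structure is the one optimised at B3LYP-D3(BJ)/def2-SVP, whatever the level of its energy; the zero of both barriers is the separated molecules.

At B3LYP/def2-SVP one finds a barrier of 31.4 kcal/mol for the methyl member and of 22.2 kcal/mol for the trifluoromethyl member; between the two lies a gap of 9.2 kcal/mol, the trifluoromethyl member being the lower.

The methyl member comes to a barrier of 23.5 kcal/mol at B3LYP-D3(BJ)/def2-SVP, the trifluoromethyl member to one of 14.0 kcal/mol, a gap of 9.5 kcal/mol with the trifluoromethyl member as the lower.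

The methyl member's barrier moves by -7.9 kcal/mol from B3LYP/def2-SVP to B3LYP-D3(BJ)/def2-SVP, the trifluoromethyl member's by -8.2 kcal/mol; the gap between the two, counted as the trifluoromethyl member's barrier less the methyl member's, changes from -9.2 kcal/mol to -9.5 kcal/mol, by 0.3 kcal/mol.

Over 354 counted pairs, made of 297 reactions of this class, barriers move by 8.6 kcal/mol in the median, gaps by 0.4 kcal/mol, each taken without its sign; in eight of ten pairs the gap moves by 0.8 kcal/mol at most; where the gap is called at B3LYP/def2-SVP, in 214 pairs, the order holds at B3LYP-D3(BJ)/def2-SVP in 196, turns in 2 and is too close to call in 16; this pair is one of those counted.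

Should a further pair of this class come up, the estimate of the gap at B3LYP-D3(BJ)/def2-SVP is the gap at B3LYP/def2-SVP, to within 0.8 kcal/mol in eight cases of ten; the barriers themselves move at least twice as far: 8.6 kcal/mol in the median against 0.4 kcal/mol; the 0.8 kcal/mol comes from the spread of the gaps' moves and says nothing of the error of either level.

With 0.3 kcal/mol, the move of this pair's gap lies within the allowance of 0.8 kcal/mol; the trifluoromethyl member has the lower barrier at B3LYP/def2-SVP and at B3LYP-D3(BJ)/def2-SVP alike: the order holds.

How often such an estimate holds was counted on some computed cases of the class; for further cases it may hold less often.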